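Student: For the step `C/[N+:2]([CH2-:8])=[CH:4]/C.CC(C)[C:3]#[C:5]C>>CC(C)[C:3]1=[C:5](C)[C@H:4](C)[N:2](C)[CH2:8]1`, how high is the barrier, and how long are the two forming bonds at the saddle point?

Tutor: The forecaster thought at once that the ylide should be a high-lying, electron-rich dipole and that it should add even to an alkyne with no activation. As drawn, from left to right, this step is a 1,3-dipolar cycloaddition of an azomethine ylide to an alkyne. Partner A is `[CH2-:8]/[N+:2](C)=[CH:4]\C`, which bears N2, C4 and C8, and partner B is `C[C:5]#[C:3]C(C)C`, which bears C3 and C5. C4-C5 and C8-C3 are the two new bonds, and the product holds a five-membered ring with N2 in it. The alkyne carbons carry alkyl groups alone: an isopropyl group on C3 and a methyl group on C5. C4 bears a methyl group, and C8 is a bare methylene end.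

The forecaster reasoned that this alkyne would bring no electronic help. It expected the groups on C3, C5 and C4 to stand in the way. The barrier should then sit above that of the parent dipole with a bare alkyne. The forecaster argued that C8 should be the more nucleophilic end of the dipole and the more open one. It expected C8-C3 to be the shorter forming bond and C4-C5 to be a little longer. The forecaster judged the step to be strongly exothermic, so it expected the transition state to look like the reactants, with long forming bonds. The forecaster concluded that the saddle point would be early.

Now to the calculation. The level is ωB97M-V/def2-TZVP//B3LYP-D3(BJ)/def2-SVP in the gas phase, the energies are given in electronic energy and a barrier is counted from the separated molecules, unless something else is named. How high is the climb, then? On the geometries optimised at B3LYP-D3(BJ)/def2-SVP, the saddle point's and those of the minima on both sides, the barrier in electronic energy above the separated molecules in the gas phase comes to 9.7 kcal/mol at B3LYP/6-31G(d), 5.2 kcal/mol at M06-2X/def2-TZVP, 6.4 kcal/mol at ωB97X-D/def2-TZVP and 4.5 kcal/mol at ωB97M-V/def2-TZVP. The blind forecast of 14.0 kcal/mol for the barrier in electronic energy above the separated molecules at ωB97M-V/def2-TZVP//B3LYP-D3(BJ)/def2-SVP in the gas phase turned out 9.5 kcal/mol too high.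

What does that climb pay for? Reshaping the two partners for the saddle point costs energy, and the electronic distortion energy of partner A at B3LYP-D3(BJ)/def2-SVP in the gas phase, 7.2 kcal/mol, is smaller than that of partner B, 9.6 kcal/mol. Against this cost stands an electronic interaction energy of -15.2 kcal/mol between the two distorted partners at the transition state at B3LYP-D3(BJ)/def2-SVP in the gas phase.

Next comes the saddle point itself, where N2, C4, C5, C3 and C8 form a ring of five atoms. The path has a single stage, and the optimised structure has a single imaginary frequency of 305i cm-1. Take the pairing of the two methyl-bearing carbons. The structure has a C4-C5 distance of 2.47 Å at the transition state. The forecast of 2.31 Å for C4-C5 turned out 0.16 Å too short. At the methylene end of the ylide, the calculation locates a C8-C3 distance of 2.47 Å. The forecast of 2.21 Å for C8-C3 turned out 0.26 Å too short. Of the stretching of the two forming bonds in the imaginary mode, C4-C5 makes up 50%. For scale, the finished bonds come to a C4-C5 distance of 1.52 Å at the product end of the path and a C8-C3 distance of 1.51 Å.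

Last comes the bonding. The bond orders are of Wiberg's kind, in the IAO basis and the charges are IAO charges, at B3LYP-D3(BJ)/def2-SVP. The two new bonds carry C4-C5 with a bond order of 0.21 at the transition state and C8-C3 with a bond order of 0.23. The bonds of the starting molecules stand with C5-C3 with a bond order of 2.55, C4-N2 with a bond order of 1.33 and C8-N2 with a bond order of 1.32. On average the two forming bonds stand at 22% of their change in bond order, and along the path C8-C3 and C4-C5 change together. The blind forecast that the transition state would be early holds: the saddle point is early.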